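Read the groups on the reacting atoms straight off the drawing: `C/[N:4]=[C:1](N)/[CH:2]=[CH:3]\C>>C[N:4]1[C:1](N)=[CH:2][CH:3]1C`. The steps classed with this one are steps that start from one molecule, taken from a public data set and computed anew; they share one pattern of bonds with it: a carbon-nitrogen bond forms, a carbon-carbon single bond becomes a double bond, a carbon-carbon double bond becomes a single bond and a carbon-nitrogen double bond becomes a single bond. Of a structure only the changing bonds, and which of them have an atom in common, decide on membership; 9 non-hydrogen atoms is the largest member's size.

What do you see on the left? A chain of four reacting atoms, N4, C1, C2 and C3, with a double bond at each end of it: N4 to C1 and C2 to C3, joined by the single bond C1-C2. What sits on those atoms? N4 carries a methyl group. C1 carries an amino group. C2 carries one hydrogen, and C3 carries one hydrogen and a methyl group. Which atoms are to be joined? The two ends of the chain, the nitrogen N4 and the carbon C3. The bond C3-N4 forms. C2-C3 drops to a single bond. C1-C2 rises to a double bond. C1-N4 drops to a single bond. And what do you have on the right? A ring of four atoms, three of them carbon and one nitrogen. N4 now bears three carbons, C3 bears the nitrogen, a methyl group and a hydrogen, and C1 bears the amino group on the new double bond to C2.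

Measured from the minimum at the reactant end of the path, the two barriers share one level, B3LYP-D3(BJ)/def2-SVP in the gas phase, which also gave geometries and harmonic frequencies; in this class one molecule passes through the saddle point. Zero-point energy is what a molecule's vibrations keep at absolute zero; a barrier takes in its change from starting point to saddle point. This step has an electronic barrier of 48.6 kcal/mol; with zero-point energy it stands at 47.5 kcal/mol: a correction of -1.1 kcal/mol. Counted over 212 of the class's steps, the correction has a median of -1.3 kcal/mol; the middle four fifths reach from -2.0 kcal/mol to -0.8 kcal/mol; the step told here lies inside that range. To estimate a further step of this class, take 1.3 kcal/mol off its electronic barrier and expect to be within 0.7 kcal/mol, as for at least four in five counted steps. What the median correction gives here, 47.3 kcal/mol, misses the computed 47.5 kcal/mol by 0.2 kcal/mol: inside the margin.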